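Which groups sit on the reacting atoms of `C[C:2](=O)[C:8](=[O:6])[NH:9]O`? C2 is a ketone carbon: it carries a methyl group and a doubly bonded oxygen, and it is bonded to C8. C8 is the carbonyl carbon of an amide, with O6 as its oxygen, and it stands between C2 and N9. N9 carries a hydroxyl group and one hydrogen, H9. The molecule is a hydroxamic acid with a ketone right next to its carbonyl group.

What does the step do with this molecule? It is drawn as `C[C:2](=O)[C:8](=[O:6])[NH:9]O>>C[CH:2]=O.O[N:9]=[C:8]=[O:6]`. Its class: steps of two public data sets, computed anew, in which bonds between the same elements form, break and change their order in the same pattern.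

What are the two products? The step has one reactant and two products: `CC=O` is acetaldehyde, and `O=C=NO` is an isocyanate with a hydroxyl group on its nitrogen.

Which bonds change? C8-C2, the bond between the two carbonyl carbons, breaks. N9-H9 breaks, and C2-H9 forms. N9 and C2 are both bonded to C8, so H9 passes between two atoms that share one neighbour. N9-C8 rises to a double bond. C8-O6 is drawn as a double bond on both sides of the arrow. The methyl group and the ketone oxygen on C2 and the hydroxyl group on N9 keep their bonds as drawn.

What is new in the products? C2 is now an aldehyde carbon bearing the former H9, and C8 is doubly bonded to both N9 and O6.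

Which atoms share the ring at the saddle point? C2, H9, N9 and C8 form a ring of four atoms there, and O6 stands outside it on the C8-O6 bond.

Geometries from B3LYP-D3(BJ)/def2-SVP; on them electronic energies in the gas phase, barriers from the minimum at the reactant end of the path. From B3LYP/def2-SVP to B3LYP-D3(BJ)/def2-SVP this step's barrier goes from 83.5 kcal/mol to 83.8 kcal/mol: by +0.3 kcal/mol. Eight of ten of the 175 steps of its class computed alike show a move between -0.5 kcal/mol and +0.6 kcal/mol, with a median of 0.0 kcal/mol: this step lies inside that span. Between B3LYP/def2-SVP and B3LYP-D3(BJ)/def2-SVP the class's median move is small, 0.0 kcal/mol: on a next step of this class computed alike it is the allowance that counts: 0.6 kcal/mol around the barrier at B3LYP/def2-SVP with the median added, as in eight of ten or more of these steps. For this step the sum is 83.5 kcal/mol and the barrier at B3LYP-D3(BJ)/def2-SVP 83.8 kcal/mol: 0.3 kcal/mol apart, within the allowance; with nothing added the two barriers lie 0.3 kcal/mol apart; this step is itself among the 175 steps counted.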